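The cyclopropyl member is drawn as `C1CC1[C:6]1=[CH:1][CH:4]=[CH:9][C@@H:3]1[SiH3:8]>>C1CC1[C:6]1([SiH3:8])[CH:3]=[CH:9][CH:4]=[CH:1]1`, and the fluoro member as `F[C:6]1=[CH:1][CH:4]=[CH:9][C@H:3]1[SiH3:8]>>F[C:6]1([SiH3:8])[CH:1]=[CH:4][CH:9]=[CH:3]1`. Read from left to right, both reactions drawn here are of one class: each is a [1,5]-sigmatropic shift of a silyl group around a cyclopentadiene ring.

A single change separates the two reactants: C6 carries a cyclopropyl group in the cyclopropyl member and a fluorine atom in the fluoro member. Each reactant is a five-membered carbon ring, C6, C1, C4, C9 and C3, in which C3 is the saturated carbon, bearing one hydrogen and the silyl group with its silicon atom Si8. In both members, the Si8-C6 bond forms and the Si8-C3 bond breaks. C6-C1 and C4-C9 each drop to a single bond, and C3-C9 and C1-C4 each rise to a double bond. The changed group stands directly on C6, the carbon of the forming bond, and C6 is bonded to C3, the carbon of the breaking bond. Each product is again a cyclopentadiene, now with C6 as its saturated carbon, bearing the silyl group and the cyclopropyl group or the fluorine atom.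

A barrier means, for both members, the height above the reactant at its lowest located minimum; every barrier below is computed at B3LYP-D3(BJ)/def2-SVP in the gas phase; at 1.0 kcal/mol or less a gap counts as too close to call; each structure is optimised at B3LYP-D3(BJ)/def2-SVP, and the harmonic frequencies are computed on it at the same level; for the free energies every molecule counts as an ideal gas at 1 atm and 298.15 K. In electronic energy the calculation gives 15.3 kcal/mol for the cyclopropyl member and 19.8 kcal/mol for the fluoro member; the cyclopropyl member's is the lower by 4.5 kcal/mol. In free energy, the cyclopropyl member has a barrier of 16.0 kcal/mol and the fluoro member one of 20.1 kcal/mol; the cyclopropyl member's is the lower by 4.1 kcal/mol. Between electronic energy and free energy the two barriers move by +0.7 kcal/mol (the cyclopropyl member) and +0.3 kcal/mol (the fluoro member); the gap, the fluoro member's barrier less the cyclopropyl member's, goes from +4.5 kcal/mol to +4.1 kcal/mol: a move of 0.4 kcal/mol. Across 132 counted pairs of 107 reactions in this class, the sizes of the moves have these medians: 0.5 kcal/mol for a barrier, 0.3 kcal/mol for a gap; for eight of ten gaps the move is 0.6 kcal/mol or less; among the 98 pairs with a called gap in electronic energy the order is the same in free energy for 93, the other way round for none and too close to call for 5; the count takes in this pair too. When a further pair of the class is taken up, what the gap is in electronic energy serves as the estimate in free energy, and eight of ten stay within 0.6 kcal/mol of that; a single barrier moves further, though by less than twice as much: 0.5 kcal/mol in the median against 0.3 kcal/mol; the 0.6 kcal/mol comes from the spread of the gaps' moves and says nothing of the error of the harmonic treatment. Here the gap moves by 0.4 kcal/mol, which is within the allowance of 0.6 kcal/mol; the order of the two holds, with the cyclopropyl member the lower in electronic energy as in free energy.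

How often such an estimate holds was counted on some computed cases of the class; for further cases it may hold less often.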